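Seeing `c1(ccc(C)cc1)[C@H]1NC(N(C(=C1C(/C=C/c1ccc(c(c1)OC)O)=O)/C=C/c1ccc(O)c(c1)OC)[C:7](=[O:2])[O:9][C:6](C)(C)[CH3:3])=S>>c1(cc(OC)c(O)cc1)/C=C/C(=O)C1[C@@H](c2ccc(C)cc2)NC(N([C:7](=[O:9])[OH:2])C=1/C=C/c1ccc(c(c1)OC)O)=S.[C:6](C)(=[CH2:3])C`, the forecaster thought of a cyclic elimination of the kind seen in ester pyrolysis. As drawn, the step is a loss of isobutene from a tert-butyl carbamate.

Which atoms take part? In the reactant C7 carries the carbonyl oxygen O2 and the single-bonded oxygen O9. O9 bears the tert-butyl group through C6, and C3 is one of the methyl carbons on C6, with H3 on it. In the products O2-H3 forms, while O9-C6 and C3-H3 break. C7-O2 becomes single, C7-O9 turns into a double bond, and C6-C3 becomes a double bond.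

How high should the barrier be? The forecaster reasoned that the lone pair on the nitrogen was heavily shared with the thiocarbonyl group and the conjugated ring carbon. That sharing should make the carbamate fragment a better leaving group and lower the barrier somewhat. It should also make O2 a little less basic, but the forecaster judged charge separation the dominant demand. The forecaster concluded that the net effect would be favourable. The forecaster assumed a small entropy term, so the free energy barrier should stay close to the enthalpic one.

Where should H3 sit at the transition state? The forecaster expected O9-C6 to stretch far ahead of the hydrogen transfer. It reasoned that the tertiary centre C6 would stabilise positive charge well. The forecaster pictured an ion-pair-like structure, with a strongly acidic methyl group facing a basic oxygen. That picture should put the proton roughly central between C3 and O2. The forecaster expected H3 to sit slightly closer to C3, with C3-H3 clearly stretched and O2-H3 somewhat longer.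

How high is the barrier in the calculation? OrbMol v2 (a neural network potential) gave geometries and energies. The potential approximates ωB97M-V in def2-TZVPD. Electronic energies were corrected by a small network taught on similar steps at the potential's target DFT level. Barriers start from the minimum at the start of the path, as gas-phase free energy (1 atm, 298 K, low modes after Grimme). This step has an activation barrier of 35.1 kcal/mol. The blind forecast of 32.0 kcal/mol for the barrier proved 3.1 kcal/mol too low. The step as a whole comes with an energy change of 11.5 kcal/mol between the minima at either end, the products lying together as one complex. The barrier is that of a single starting conformer.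

How far have the bonds changed at the saddle point? GFN2-xTB provided the bond orders, of Wiberg's kind. Around the carbonyl carbon the computation finds a C7-O2 bond order of 1.42 at the transition state and a C7-O9 bond order of 1.60. The tert-butyl fragment shows a C6-C3 bond order of 1.38 and an O9-C6 bond order of 0.11. The two bonds to H3 come with a C3-H3 bond order of 0.55 and an O2-H3 bond order of 0.25.

What do the lengths say of the bond to the tert-butyl carbon? The optimised structures have an O9-C6 distance of 1.48 Å at the path's start and O9-C6 measuring 2.33 Å at the saddle point.

And the carbon side of H3? Here the calculation shows a C3-H3 distance of 1.09 Å at the reactant end of the path and C3-H3 measuring 1.24 Å at the saddle. The guess of 1.28 Å for C3-H3 proved 0.04 Å too long.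

That leaves the oxygen side of H3, with O2-H3 at 1.44 Å at the saddle point and O2-H3 measuring 0.98 Å at the path's product end. The blind guess of 1.35 Å for O2-H3 at the saddle proved 0.09 Å too short. The thermal terms come from the uncorrected potential.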